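`CO[C:6]1=[C:8](c2ccoc2)[C@@H:1]2CC[C@H:4]1[C:9]2=[O:5]>>CO[C:6]1=[CH:4]CC[CH:1]=[C:8]1c1ccoc1.[C-:9]#[O+:5]`

`CO[C:6]1=[C:8](C=O)[C@H:1]2CC[C@@H:4]1[C:9]2=[O:5]>>CO[C:6]1=[CH:4]CC[CH:1]=[C:8]1C=O.[C-:9]#[O+:5]`

Each of the two reactions drawn here, read from left to right, is a cheletropic loss of carbon monoxide from a cyclic ketone to a diene.

One change separates the two: the group on C8 is a 3-furyl group in the 3-furyl member and a formyl group in the formyl member. Apart from the stereo marks at C1 and C4, everything else in the drawing is shared, labels included, and I note it once for both. Those marks show the skeletons as mirror images, but the hand is arbitrary: the enantiomers of a given reactant have the same barrier.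

Each reactant is a bridged bicyclic ketone. A six-membered carbon ring runs through C1, C8, C6, C4 and two methylene carbons back to C1. The carbonyl carbon C9 spans the bridgehead carbons C1 and C4 as a one-atom bridge, and O5 is its oxygen. C8-C6 is the ring double bond, and C6 carries a methoxy group.

Two bonds break, C1-C9 and C4-C9, and the drawing shows no new bond between atoms that were apart. In the ring, C1-C8 rises to a double bond, C6-C4 rises to a double bond, and C8-C6 drops to a single bond. C9-O5 goes from the double bond of the ketone to the triple bond of carbon monoxide.

Where the changed group sits: on C8, an end of both C1-C8 and C8-C6. C8 is itself no end of a breaking bond, but it stands next to C1, which loses its bond to C9.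

The products are carbon monoxide and the ring diene, which keeps the methoxy group on C6 and the changed group on C8.

A barrier means, for both members, the height above the reactant at its lowest located minimum; the kind of energy and the level stay the same throughout: electronic energy, at B3LYP-D3(BJ)/def2-SVP; two barriers that lie 1.0 kcal/mol or less apart count as too close to call; no structure is optimised anew in the solvent model: the geometries are the gas-phase ones.

For the 3-furyl member the barrier in the gas phase is 35.0 kcal/mol, for the formyl member it is 35.2 kcal/mol: 0.2 kcal/mol apart, and so too close to call.

The barriers in a conductor-like polarizable continuum model of acetonitrile are 37.2 kcal/mol for the 3-furyl member and 35.5 kcal/mol for the formyl member: the two lie 1.7 kcal/mol apart, and the formyl member has the lower barrier.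

The change from the gas phase to the conductor-like model of acetonitrile moves the 3-furyl member's barrier by +2.2 kcal/mol and the formyl member's by +0.3 kcal/mol: the gap (the formyl member's barrier less the 3-furyl member's) goes from +0.2 kcal/mol to -1.7 kcal/mol and so moves by 1.9 kcal/mol.

For the 320 pairs counted in this class, which 264 reactions make up, a barrier's move has a median size of 2.0 kcal/mol, a gap's move one of 0.3 kcal/mol, and eight of ten gaps move by no more than 0.6 kcal/mol; of the 131 pairs whose gap is called in the gas phase, the order in the conductor-like model of acetonitrile is the same in 116, the reverse in none and too close to call in 15; this pair is among those counted.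

As for a further pair of this class, the estimate of the gap in the conductor-like model of acetonitrile is the gap in the gas phase, to within 0.6 kcal/mol in eight cases of ten; against a gap's 0.3 kcal/mol, a barrier's own median move is 2.0 kcal/mol: twice as much or more; these numbers leave aside how near the continuum model comes to the truth.

Worked on this pair: a move of 1.9 kcal/mol, beyond the allowance of 0.6 kcal/mol; too close to call in the gas phase, the pair's order is called in the conductor-like model of acetonitrile: the formyl member has the lower barrier.

How often such an estimate holds was counted on some computed cases of the class; for further cases it may hold less often.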